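The groups on the reacting atoms can be read off the drawing `CO[C:1](C)=[C:8]=O.CCOC[CH:3]=[O:4]>>CCOC[C@H:3]1[C@:1](C)(OC)[C:8](=O)[O:4]1`. C1 carries a methyl group and a methoxy group and is joined by a double bond to C8, and C8 holds a second double bond to its own oxygen atom. C3 carries a hydrogen atom and an ethoxymethyl group and is joined by a double bond to O4. Two bonds form, C1-C3 and C8-O4. C1-C8 drops to a single bond, and C3-O4 drops to a single bond. The product holds a four-membered ring, with the methyl and methoxy groups on one ring carbon and the ethoxymethyl group on the neighbouring one. The step drawn here, read from left to right, is a [2+2] cycloaddition of a ketene with a carbonyl compound to a beta-lactone.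

One saddle point separates these structures, yet its barrier can be quoted as several numbers. How high is it? To which kind of energy does a given number belong, and from which point is it counted?

Unless something else is named, an energy here is an electronic energy at ωB97M-V/def2-TZVP on geometries from B3LYP-D3(BJ)/def2-SVP in the gas phase, and a barrier is counted from the separated molecules. For this saddle point the calculation gives a barrier in electronic energy above the separated molecules at ωB97M-V/def2-TZVP//B3LYP-D3(BJ)/def2-SVP in the gas phase that comes to 16.0 kcal/mol. Zero-point energy is the vibrational energy that every molecule keeps even in its lowest vibrational state. With this term in place the calculation arrives at a barrier in electronic energy with zero-point energy above the separated molecules at ωB97M-V/def2-TZVP//B3LYP-D3(BJ)/def2-SVP in the gas phase that comes to 18.2 kcal/mol. What does a move to enthalpy bring? The step then stands at a barrier in enthalpy above the separated molecules at ωB97M-V/def2-TZVP//B3LYP-D3(BJ)/def2-SVP in the gas phase that comes to 17.1 kcal/mol. Free energy comes next on the way. The step carries a barrier in free energy (harmonic, 1 atm) above the separated molecules at ωB97M-V/def2-TZVP//B3LYP-D3(BJ)/def2-SVP in the gas phase that comes to 32.4 kcal/mol. How does another treatment of the low modes bear on this? Its figure is a barrier in free energy (low modes after Grimme, 1 atm) above the separated molecules at ωB97M-V/def2-TZVP//B3LYP-D3(BJ)/def2-SVP in the gas phase that comes to 32.7 kcal/mol. And the standard state? The step shows a barrier in free energy (harmonic, 1 M) above the separated molecules at ωB97M-V/def2-TZVP//B3LYP-D3(BJ)/def2-SVP in the gas phase that comes to 30.5 kcal/mol. Beside it stands a barrier in free energy (low modes after Grimme, 1 M) above the separated molecules at ωB97M-V/def2-TZVP//B3LYP-D3(BJ)/def2-SVP in the gas phase that comes to 30.8 kcal/mol.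

So far every number has had the same zero, the one named at the outset. A second starting point is open to the count. What does the climb from there come to? Here the saddle point stands at a barrier in electronic energy above the complex of the two partners at ωB97M-V/def2-TZVP//B3LYP-D3(BJ)/def2-SVP in the gas phase that comes to 19.7 kcal/mol. Alongside stand a barrier in electronic energy with zero-point energy above the complex of the two partners at ωB97M-V/def2-TZVP//B3LYP-D3(BJ)/def2-SVP in the gas phase that comes to 20.6 kcal/mol and a barrier in enthalpy above the complex of the two partners at ωB97M-V/def2-TZVP//B3LYP-D3(BJ)/def2-SVP in the gas phase that comes to 19.1 kcal/mol. The step also has a barrier in free energy (harmonic, 1 atm) above the complex of the two partners at ωB97M-V/def2-TZVP//B3LYP-D3(BJ)/def2-SVP in the gas phase that comes to 24.4 kcal/mol. How far apart do the two starting points lie? Counted from the complex of the two partners the barrier in electronic energy at B3LYP-D3(BJ)/def2-SVP in the gas phase is 6.1 kcal/mol higher than counted from the separated molecules. Keep basis-set superposition in mind: with a double-zeta basis, partners that sit close use each other's basis functions, so the complex and the saddle point both come out a few kcal/mol too low relative to the separated molecules.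

Where does the step lead? The path ends at `CCOC[C@@H]1OC(=O)[C@@]1(C)OC`, with a reaction energy of -36.2 kcal/mol in electronic energy between the minima at the two ends of the path at B3LYP-D3(BJ)/def2-SVP in the gas phase and a reaction energy of -38.5 kcal/mol in electronic energy between the minima at the two ends of the path at ωB97M-V/def2-TZVP//B3LYP-D3(BJ)/def2-SVP in the gas phase.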